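We begin with what the forecaster saw: the drawn structures, the bonds that change, the level, the medium and the questions asked. It saw no number of the calculation. Let us put the same thing on our board:

`c1cccc([C@@H](N2CCn3c(n[c:5](c3[C@@H]2CCc2cc(ccc2)C(F)(F)F)[Cl:7])C2CC2)C(NC)=O)c1.C([NH2:9])CC>>CCC[NH2+:9][c:5]1nc(n2c1[C@@H](N(CC2)[C@@H](C(NC)=O)c1ccccc1)CCc1cc(C(F)(F)F)ccc1)C1CC1.[Cl-:7]`

As drawn, the step is an attack by a neutral amine at a chlorine-bearing heteroaryl carbon.

We read the drawing together. C5 carries Cl7 and belongs to a five-membered ring with two nitrogens, fused to a six-membered ring. A cyclopropyl group stands on the carbon between those two nitrogens. N9 is the nitrogen of the propylamine. C5-N9 forms and C5-Cl7 breaks. In the product N9 keeps both its hydrogens and carries a positive charge, and chloride stands beside it.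

Now we follow the forecaster's thinking. The forecaster judged the ring a poor electrophile with no strong acceptor on it. The forecaster reasoned, mistakenly, that only the neighbouring ring nitrogen could take up charge as the amine adds; resonance puts that charge on the ring-fusion carbon next to C5. Two neutral partners would have to create separated charge in the gas phase. The forecaster pictured a late and strongly polarised transition state. The forecaster expected N9 to be close to bonded before the ring could release chloride. C5-N9 should then be short at the saddle point. C5-Cl7 should be clearly stretched, with much chloride character developed. The forecaster expected a weak contact from a hydrogen on N9 to hold that chloride close. The forecaster concluded that disrupting the ring, separating charge and the unactivated carbon would all weigh on the barrier.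

Let us turn to the calculation.

OrbMol v2 (a neural network potential) yielded both geometries and energies.

Gas-phase electronic energy is meant, counted from the separated molecules.

How high is the climb? For this step we write down a 36.4 kcal/mol barrier. The path was traced from a single starting conformer.

The blind forecast of 47.0 kcal/mol for the barrier lies 10.6 kcal/mol over the calculated value.

Next we look inside the saddle point. Here GFN2-xTB yielded charges and Wiberg bond orders. Around C5 we note a C5-N9 bond order of 0.44 at the saddle beside a C5-Cl7 bond order of 0.65. What about the two partners as wholes? The propylamine has given up electron density at the saddle point, and the substrate has taken up electron density at the saddle point.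

We come to the distances on the board. On the nitrogen side the optimised structures give C5-N9 at 1.44 Å at the product end and C5-N9 at 1.85 Å at the saddle.

The guess of 1.65 Å for C5-N9 is 0.20 Å shorter than the calculated value.

On the chlorine side we have C5-Cl7 of length 1.72 Å at the reactant end of the path and C5-Cl7 at 2.02 Å in the transition structure.

The forecast of 2.35 Å for C5-Cl7 is 0.33 Å longer than the calculated value. The potential imitates ωB97M-V in def2-TZVPD. The energy of the saddle point was lowered by three tenths of a kcal/mol, to match DFT on like steps.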